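At the reactant end of the path nothing has yet been exchanged between the two molecules. One is `CN(C)C(=O)C=[N+]=[N-]`, written with labels as `CN(C)C(=O)[CH:8]=[N+:9]=[N-:3]`. Its three-atom unit runs from the carbon C8, which carries the dimethylamide carbonyl group and one hydrogen, through the formally positive N9 to the formally negative terminal N3. The other molecule is `CC1=CC1`, with labels `C[C:2]1=[CH:7]C1`. It is a ring of three carbons, and its double bond joins C2, which bears the methyl group, to C7, which bears a hydrogen.

The product is `CN(C)C(=O)[C@@H:8]1[N:9]=[N:3][C@@:2]2(C)C[C@@H:7]12`. Reading it against the starting structures shows what has to happen. C8-C7 forms and N3-C2 forms, so a new ring of five atoms is fused onto the three-membered carbon ring along C7-C2. In the drawn structures C8-N9 drops to a single bond, and C7-C2 drops to a single bond as well. N9 and N3 lose their formal charges and stay joined by a double bond as drawn. The whole change is `CN(C)C(=O)[CH:8]=[N+:9]=[N-:3].C[C:2]1=[CH:7]C1>>CN(C)C(=O)[C@@H:8]1[N:9]=[N:3][C@@:2]2(C)C[C@@H:7]12`, and at the saddle point the reacting atoms form a ring of five atoms, with the amide carbonyl group and the C8-N9 double bond beside it in the arrangement called s-trans.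

Several questions are open for this case. Does the path run through one stage or through several? Where along the bond changes does the transition state lie? How high is the barrier, and how does the figure depend on the method used for the energy? How long are the two new bonds near the top, and how long are they on the product side?

Two conventions are needed to read the answers. On energies, unless something else is named, an energy here is an electronic energy at B3LYP-D3(BJ)/def2-SVP in the gas phase, and a barrier is counted from the complex of the two partners. On the electronic descriptors, charges are IAO charges and bond orders are Wiberg bond orders in the IAO basis.

On the question of stages, the path has a single stage. The place to look next is the region near the top of the profile, where the two contacts C8-C7 and N3-C2 tell how the partners stand to each other. In the calculation, at 24% of the stretch of the path in which the bonds change the electronic energy at B3LYP-D3(BJ)/def2-SVP in the gas phase is 15.7 kcal/mol above the complex of the two partners, with C8-C7 at 2.32 Å (bond order 0.23), N3-C2 at 2.38 Å (0.19). As to the saddle point itself, the transition state lies at 28% of the stretch of the path in which the bonds change, and judged by how far the bond changes have come, the transition state is early.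

The height of that saddle point is the next matter. The geometry's own method yields a barrier of 15.9 kcal/mol in electronic energy above the complex of the two partners at B3LYP-D3(BJ)/def2-SVP in the gas phase. A single-point energy on the same structures gives a barrier of 18.3 kcal/mol in electronic energy above the complex of the two partners at ωB97M-V/def2-TZVP//B3LYP-D3(BJ)/def2-SVP in the gas phase.

What remains is the product side of the path, where the quantities of interest are again the lengths and bond orders of the two closing contacts and the energy relative to the starting complex. For progress along the way, C8-C7 is half changed at 42% of the stretch of the path in which the bonds change, and N3-C2 is half changed at 49% of that stretch. Beyond both of these marks the computed path offers a further view of the closing ring: at 74% of the stretch of the path in which the bonds change the electronic energy at B3LYP-D3(BJ)/def2-SVP in the gas phase is 16.7 kcal/mol below the complex of the two partners, with C8-C7 at 1.71 Å (bond order 0.88), N3-C2 at 1.90 Å (0.73).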